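The two reactions are `C[C@@:6]1(C#N)[CH2:9][CH:3]=[N:2]1>>C/[C:6](C#N)=[N:2]/[CH:3]=[CH2:9]` for the cyano member and `C[C@:6]1(c2ccccc2)[CH2:9][CH:3]=[N:2]1>>C/[C:6](c1ccccc1)=[N:2]/[CH:3]=[CH2:9]` for the phenyl member. The two reactions shown share their class: either one, taken from left to right as drawn, is a four-electron ring opening of a 1-azetine.

The two structures differ at one position: where the cyano member bears a cyano group, the phenyl member bears a phenyl group. The left-hand side of each reaction is a four-membered ring of three carbons and one nitrogen. The right-hand side of each is an open chain with no four-membered ring. As drawn, the ring runs from C6 through C9, C3 and N2 and closes back to C6, with the double bond between C3 and N2. The changes between the two sides are the same for both members. C9-C6 breaks, and it is the one bond that is gone. No pair of atoms is joined on the right-hand side that is unjoined on the left-hand side. C9-C3 rises to a double bond, N2-C6 rises to a double bond, and C3-N2 drops to a single bond. The changed group is bonded directly to C6 on both sides, so on each side it stands on an atom whose bonds change. On the left-hand side C6 is a saturated ring carbon; on the right-hand side it is a doubly bonded chain carbon, and C9 is a terminal methylene carbon at the far end of the chain.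

The level B3LYP-D3(BJ)/def2-SVP and the gas phase are common to the four reaction energies; right-hand side less left-hand side, taken between the reactant and the product, each at its lowest located minimum: that is either member's reaction energy; reaction energies are ranked with their signs, the more negative being the lower, and not ranked at 1.0 kcal/mol or less apart; neither kind of energy has structures of its own: structures and harmonic frequencies are those of B3LYP-D3(BJ)/def2-SVP; a molecule's zero-point-corrected energy takes in, beside the electronic energy, the energy that its harmonic vibrations keep at absolute zero. In electronic energy the cyano member shows a reaction energy of -12.2 kcal/mol, the phenyl member one of -9.9 kcal/mol, so that the cyano member lies 2.3 kcal/mol lower. In the zero-point-corrected energy, -13.2 kcal/mol is computed as the reaction energy of the cyano member, -10.7 kcal/mol as that of the phenyl member: the cyano member is lower in reaction energy by 2.5 kcal/mol. The phenyl member's reaction energy less the cyano member's equals the energy of an exchange on paper, in which the phenyl member's reaction runs forwards and the cyano member's backwards. As the kind of energy changes, the cyano member's reaction energy shifts by -1.0 kcal/mol, the phenyl member's by -0.8 kcal/mol; the difference reads +2.3 kcal/mol in electronic energy and +2.5 kcal/mol in the zero-point-corrected energy and so changes by 0.2 kcal/mol. For this class the count runs over 313 pairs, which draw on 264 reactions: a pair's difference changes by a median of 0.2 kcal/mol, against 0.9 kcal/mol for a reaction energy alone, both as sizes; in eight pairs out of ten the change is 0.3 kcal/mol or less; a lower member can be named in electronic energy in 232 pairs: in the zero-point-corrected energy the same member is lower in 228, the other in none, and the call is too close in 4; this pair was itself counted. For one more pair from the class, the difference in electronic energy serves as the estimate in the zero-point-corrected energy, to within 0.3 kcal/mol eight times out of ten; the lower member stays the lower in 228 of 232 pairs that can be ranked; one reaction energy alone shifts by 0.9 kcal/mol in the median, at least double the 0.2 kcal/mol of a difference; the accuracy of the harmonic treatment is not what these counts test. This pair: a change of 0.2 kcal/mol in the difference, within the 0.3 kcal/mol that covers eight pairs in ten; the cyano member stays the lower member, in electronic energy and in the zero-point-corrected energy.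

How often such an estimate holds was counted on some computed cases of the class; for further cases it may hold less often.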